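Question: for the ring opening `CC(C)[C@:3]1(C)[CH-:1][N:7]1C(N)=[NH2+]>>CC(C)/[C:3](C)=[CH:1]/[N:7]=C(N)N`, what would somebody forecast from the structures alone, what does the calculation give, and what became of each guess?

The forecaster could see the two drawn structures, the list of changing bonds, the level and the medium. It could see no energy, no length and no bond order from the calculation. The reactant `CC(C)[C@:3]1(C)[CH-:1][N:7]1C(N)=[NH2+]` holds a ring of three atoms, C1, C3 and N7. C1 carries a formal negative charge. C3 carries a methyl and an isopropyl group. N7 carries a carbon that is drawn with an amino group and a positively charged nitrogen. In the product `CC(C)/[C:3](C)=[CH:1]/[N:7]=C(N)N` the ring is gone and no formal charge is drawn. C3-N7 breaks. C3-C1 rises to a double bond, as does the bond from N7 to the amidinium carbon, while that carbon's bond to the positively charged nitrogen drops to a single bond.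

The forecaster reasoned that the lone pair on the negatively charged carbon would push into the neighbouring ring bond to build the double bond. It reasoned that the pair of the breaking bond would stay on nitrogen, and that the cationic group next to it would take up that pair. The forecaster argued that opening the small ring and cancelling the two formal charges should leave the product very much below the reactant. The forecaster concluded that a carbanion poised to donate and a nitrogen able to accept should make the barrier small. It inferred that the transition state of so exothermic a step should resemble the reactant, so that the ring bond would need only a limited stretch there. The forecaster pictured the alkene as only partly developed at that point.

Now the geometry of the saddle point, whose reacting atoms form a ring of three atoms. The calculation gives C3-N7 measuring 1.80 Å at the transition state. A word on terms: by bond order is meant the Wiberg bond order in the IAO basis, by charge the IAO charge, at B3LYP-D3(BJ)/def2-SVP on the data set's geometries. For two of the changing bonds the calculation gives a bond order of 0.56 for C3-N7 at the transition state and a bond order of 1.21 for C3-C1. On the breaking bond: C3-N7 has made 38% of its change in bond order. The two atoms of that bond appear as C3 with a charge of 0.15 e and N7 with a charge of -0.18 e.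

The energies need a convention: unless something else is named, an energy here is an electronic energy at B3LYP-D3/TZVP in the gas phase, and a barrier is counted from the reactant as the data set optimised it on its own. Bond orders and charges are ours, at B3LYP-D3(BJ)/def2-SVP on the geometries of the RGD1 data set; the energies are that set's own, at B3LYP-D3/TZVP; the set assigned the saddle point to this reaction with a trained classifier, and it reports no path followed from it at a DFT level. For the height of the saddle point the calculation gives a barrier in electronic energy at B3LYP-D3/TZVP in the gas phase (above the reactant as the data set optimised it on its own) that comes to 17.5 kcal/mol. Between the two sides it gives a -68.0 kcal/mol reaction energy in electronic energy at B3LYP-D3/TZVP in the gas phase (between the molecules of the two sides, each as the data set optimised it on its own). For the back reaction it gives a reverse barrier in electronic energy at B3LYP-D3/TZVP in the gas phase (above the product as the data set optimised it on its own) that comes to 85.5 kcal/mol.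

The verdicts come item by item. On the length of the breaking bond: the blind forecast of 1.95 Å for C3-N7 at the transition state came out 0.15 Å too long, which counts as a hit. On the position of the transition state: the blind forecast that the transition state would be early holds: the transition state is early. On the barrier: the blind forecast of 8.0 kcal/mol for the barrier in electronic energy at B3LYP-D3/TZVP in the gas phase (above the reactant as the data set optimised it on its own) came out 9.5 kcal/mol too low.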